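`O=[C:9]=[CH:5]Cl.COCC[CH:6]=[O:4]`

Chlorine and one hydrogen sit on C5 of the ketene, and one hydrogen plus a chain of two methylene groups ending in a methoxy group sit on C6 of the aldehyde, as drawn: `O=[C:9]=[CH:5]Cl.COCC[CH:6]=[O:4]>>COCC[C@@H:6]1[C@@H:5](Cl)[C:9](=O)[O:4]1`. The step drawn here, read from left to right, is a [2+2] cycloaddition of a ketene with a carbonyl compound to a beta-lactone.

Keep the labels straight, starting with the ketene, `O=[C:9]=[CH:5]Cl`. C9 stands between C5 and an unlabelled oxygen, double-bonded to both, and carries neither hydrogen nor substituent. C5 is the other end of that pair of double bonds, and the chlorine is directly on it. The chlorine is therefore on a reacting atom, and C9 is one atom away from it.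

Now the aldehyde, `COCC[CH:6]=[O:4]`. C6 is the carbonyl carbon and O4 is its oxygen, with no other neighbour. The methoxy oxygen is three bonds from C6. Neither the chain nor the methoxy group carries a label, and none of their bonds changes.

Four atoms react, two from each molecule: C5 and C9 from the ketene, C6 and O4 from the aldehyde. Two bonds form. The new bond C5-C6 joins the two carbons, and the new bond C9-O4 joins the central ketene carbon to the aldehyde oxygen. Two more bonds change order: C5-C9 drops to a single bond, and C6-O4 drops to a single bond. Nothing breaks outright as drawn, and the double bond from C9 to its unlabelled oxygen stands on both sides of the arrow.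

What is new in the product, `COCC[C@@H:6]1[C@@H:5](Cl)[C:9](=O)[O:4]1`, is a four-membered ring of O4, C9, C5 and C6. C9 keeps its carbonyl oxygen and now bears O4, while C5 and C6 are drawn as defined stereocentres, C5 with the chlorine and C6 with the chain.

B3LYP-D3(BJ)/def2-SVP for energies, geometries and harmonic frequencies alike, ideal gases at 298.15 K and 1 atm each; in this class two molecules meet at the saddle point, and barriers count from the separated molecules. A Gibbs free energy of activation adds to the electronic barrier the changes in zero-point energy, thermal enthalpy and, times minus the temperature, entropy. The barrier goes from 9.2 kcal/mol in electronic energy to 24.0 kcal/mol in free energy: by +14.8 kcal/mol. By itself the entropy term is +13.6 kcal/mol: two molecules that moved freely are one unit at the saddle point, and that motion is now vibration. Four in five of 380 counted reactions of the class show a correction from +13.6 kcal/mol to +15.1 kcal/mol, median +14.2 kcal/mol; here it lies inside that range. For a further reaction of the class: its electronic barrier plus 14.2 kcal/mol, margin 0.9 kcal/mol: enough in at least four of five counted reactions. 9.2 kcal/mol plus 14.2 kcal/mol makes 23.4 kcal/mol; computed: 24.0 kcal/mol; the gap, 0.6 kcal/mol, lies inside the margin.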